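Look at what sits on and next to the reacting atoms in this reaction: `CC(=O)c1ccc([C:6]2=[CH:1][CH2:4]N(C)[CH2:8]2)cc1>>CC(=O)c1ccc(-[c:6]2[cH:1][cH:4]n(C)[cH:8]2)cc1.[H][H]`. The step drawn here, read from left to right, is a loss of dihydrogen from a five-membered ring (a 1,4-elimination across the ring). The reactant is a five-membered ring built from C6, C1, C4, a nitrogen and C8, with a double bond between C1 and C6. What stands at the two carbons that lose hydrogen? C4 and C8 are both methylene carbons, and both are bonded to the ring nitrogen, which bears a methyl group. Each of them carries two hydrogens, H4 on C4 and H8 on C8 being the ones that react. And their neighbours on the other side? C4 is bonded to C1, which bears one hydrogen. C8 is bonded to C6, which bears no hydrogen and carries a benzene ring; that benzene ring has an acetyl group para to C6. Which bonds change, then? H4-C4 breaks and C8-H8 breaks, and you see H4-H8 form, the one new bond between the departing atoms. Inside the ring, C4-C1 rises to a double bond, C6-C8 rises to a double bond, and C1-C6 drops to a single bond. What you hold at the end is a pyrrole ring whose C4 and C8 each bear one hydrogen, next to a molecule of dihydrogen. Counted from the reactant at its lowest located minimum: electronic energies, gas phase, geometries from B3LYP-D3(BJ)/def2-SVP throughout. From M06-2X/def2-TZVP to ωB97M-V/def2-TZVP this step's barrier goes from 48.7 kcal/mol to 47.8 kcal/mol: by -0.9 kcal/mol. In its class 266 steps are computed alike, median move -1.1 kcal/mol; between -1.7 kcal/mol and -0.9 kcal/mol fall eight of ten moves: this step lies at the upper edge of that span. On a next step computed alike the M06-2X/def2-TZVP barrier and the class's median together estimate the barrier that ωB97M-V/def2-TZVP would give, allowance 0.6 kcal/mol: eight of ten or more of the counted steps lay inside. Left as they are, this step's two barriers are 0.9 kcal/mol apart; counting the median in, the sum is 47.6 kcal/mol, the distance 0.2 kcal/mol: within the allowance. This step belongs to the 266 steps counted.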